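The bonds to be made and broken stand in the labelled reaction `CC(=O)[C@@:7]1([S@@:5](C)=[O:9])CCCC[CH2:6]1>>CC(=O)[C:7]1=[CH:6]CCCC1.C[S:5][OH:9]`: H6-O9 has to be made, while H6-C6 and C7-S5 have to be broken. As drawn, from left to right, this step is a sulfoxide syn elimination. The reactant, `CC(=O)C1([S@@](C)=O)CCCCC1`, is built on a six-membered ring of carbon atoms. One ring carbon, C7, bears no hydrogen; beyond its two ring neighbours it carries an acetyl group and a methylsulfinyl group, attached through S5. S5 bears a methyl group and O9, which is drawn with a double bond to sulfur. S5 is drawn with a defined configuration; the stereo mark on C7 arises only from the atom labels. C6 is a ring methylene next to C7, and it bears H6 and a second hydrogen. The other ring neighbour of C7 also bears hydrogens, but none of its bonds changes as drawn. In the reactant, H6 is bonded to C6, C6 to C7, C7 to S5 and S5 to O9, while O9 and H6 share no bond. All species are drawn neutral. The hydrogen H6 passes from C6 to O9, and S5 leaves C7 with O9 still attached. The acetyl group stays on C7 and the methyl group stays on S5. Two products result. In `CC(=O)[C:7]1=[CH:6]CCCC1` the ring is kept, and C6-C7 rises to a double bond, with C7 bearing the acetyl group and C6 a single hydrogen. In `C[S:5][OH:9]` S5 bears the methyl group and O9, S5-O9 drops to a single bond, and O9 now bears the former H6. Both barriers are electronic energies in the gas phase, counted from the reactant at its lowest located minimum, on geometries from B3LYP-D3(BJ)/def2-SVP. Between M06-2X/def2-TZVP and ωB97M-V/def2-TZVP this step's barrier moves by +1.0 kcal/mol: from 36.6 kcal/mol to 37.6 kcal/mol. That move has a median of +1.6 kcal/mol in its class (60 steps computed alike) and runs from +1.2 kcal/mol to +1.8 kcal/mol in eight of ten: this step lies under the lower end of that span. The barrier at M06-2X/def2-TZVP with the class's median added came within 0.4 kcal/mol of the barrier at ωB97M-V/def2-TZVP in eight of ten or more of these steps: allow for as much on a next step of the class. For this step the sum is 38.2 kcal/mol and the barrier at ωB97M-V/def2-TZVP 37.6 kcal/mol: 0.6 kcal/mol apart, outside the allowance; without the median added the miss is 1.0 kcal/mol; this step is itself among the 60 steps counted.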